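Take the step `CC[CH:6]=[N+:8]=[N-:7].C1CC1[C:4]#[CH:9]>>CC[C@@H:6]1[N:8]=[N:7][CH:9]=[C:4]1C1CC1` and name what has to be made: the new bonds are C6-C4 and N7-C9. And what has to be broken? Nothing breaks outright, but C6-N8 drops to a single bond and C4-C9 drops to a double bond. Look at the substituents as well. C6 bears the ethyl group, C4 bears the cyclopropyl group, and C9 carries a hydrogen. The formal charges on N8 and N7 are gone in the product, which you can read as a ring of five atoms.

The step drawn here, read from left to right, is a 1,3-dipolar cycloaddition of a diazo compound to an alkyne.

Where do the structures come from? The saddle point and the minima on both sides were optimised at B3LYP-D3(BJ)/def2-SVP in gas phase, and every other level you meet here is a single point on those structures. At the saddle point the reacting atoms form a ring of five atoms. So ask yourself two things. How high is the barrier at the level of the optimisation? And what does each of the other levels give?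

One convention comes before any energy: the level is B3LYP-D3(BJ)/def2-SVP in the gas phase, the energies are given in electronic energy and a barrier is counted from the separated molecules, unless something else is named. For the step in front of you, the calculation finds a 12.2 kcal/mol barrier above the separated molecules, in electronic energy at B3LYP-D3(BJ)/def2-SVP in the gas phase. Take the dispersion term off and you have a 19.1 kcal/mol barrier above the separated molecules, in electronic energy at B3LYP/def2-SVP//B3LYP-D3(BJ)/def2-SVP in the gas phase. Put it back and change the basis set, and on the same geometries you have a 10.8 kcal/mol barrier above the separated molecules, in electronic energy at B3LYP-D3(BJ)/6-31G(d)//B3LYP-D3(BJ)/def2-SVP in the gas phase. The remaining basis set brings a 14.5 kcal/mol barrier above the separated molecules, in electronic energy at B3LYP-D3(BJ)/def2-TZVP//B3LYP-D3(BJ)/def2-SVP in the gas phase. Now change the functional, and you meet a 14.8 kcal/mol barrier above the separated molecules, in electronic energy at ωB97X-D/def2-SVP//B3LYP-D3(BJ)/def2-SVP in the gas phase. Its second basis set brings a 17.2 kcal/mol barrier above the separated molecules, in electronic energy at ωB97X-D/def2-TZVP//B3LYP-D3(BJ)/def2-SVP in the gas phase.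

What about the two ends of the path? Take the levels in the same order, beginning with a -56.8 kcal/mol reaction energy between the separate, relaxed molecules of the two sides, in electronic energy at B3LYP-D3(BJ)/def2-SVP in the gas phase. Next stands a -48.8 kcal/mol reaction energy between the separate, relaxed molecules of the two sides, in electronic energy at B3LYP/def2-SVP//B3LYP-D3(BJ)/def2-SVP in the gas phase. Then you have a -60.5 kcal/mol reaction energy between the separate, relaxed molecules of the two sides, in electronic energy at B3LYP-D3(BJ)/6-31G(d)//B3LYP-D3(BJ)/def2-SVP in the gas phase. After that comes a -51.3 kcal/mol reaction energy between the separate, relaxed molecules of the two sides, in electronic energy at B3LYP-D3(BJ)/def2-TZVP//B3LYP-D3(BJ)/def2-SVP in the gas phase. The other functional offers a -63.1 kcal/mol reaction energy between the separate, relaxed molecules of the two sides, in electronic energy at ωB97X-D/def2-SVP//B3LYP-D3(BJ)/def2-SVP in the gas phase. Its second basis set offers a -58.0 kcal/mol reaction energy between the separate, relaxed molecules of the two sides, in electronic energy at ωB97X-D/def2-TZVP//B3LYP-D3(BJ)/def2-SVP in the gas phase.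

Back to the barrier: how does each level stand against the level of the optimisation? Begin with the dispersion term, where at B3LYP-D3(BJ)/def2-SVP, in electronic energy, the D3(BJ) dispersion term lowers the barrier, counted from the separated molecules, by 6.9 kcal/mol. Then come the basis sets. For the one you met next, with B3LYP-D3(BJ)/def2-SVP as the reference, B3LYP-D3(BJ)/6-31G(d)//B3LYP-D3(BJ)/def2-SVP gives a barrier, counted from the separated molecules, that is 1.4 kcal/mol lower, in electronic energy in the gas phase. For the remaining one, with B3LYP-D3(BJ)/def2-SVP as the reference, B3LYP-D3(BJ)/def2-TZVP//B3LYP-D3(BJ)/def2-SVP gives a barrier, counted from the separated molecules, that is 2.3 kcal/mol higher, in electronic energy in the gas phase. Now the other functional: with B3LYP-D3(BJ)/def2-SVP as the reference, ωB97X-D/def2-SVP//B3LYP-D3(BJ)/def2-SVP gives a barrier, counted from the separated molecules, that is 2.6 kcal/mol higher, in electronic energy in the gas phase. And on its second basis set, with B3LYP-D3(BJ)/def2-SVP as the reference, ωB97X-D/def2-TZVP//B3LYP-D3(BJ)/def2-SVP gives a barrier, counted from the separated molecules, that is 5.0 kcal/mol higher, in electronic energy in the gas phase.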